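`C[c:11]1[n:6][n:1][cH:10][n:3][n:4]1.C/[CH:2]=[CH:5]/C`

A methyl group sits on C11 of `C[c:11]1[n:6][n:1][cH:10][n:3][n:4]1` and a hydrogen on C10, the only other carbon of this six-membered ring; two nitrogen pairs link them, N6 with N1 in one link, N4 with N3 in the other. In `C/[CH:2]=[CH:5]/C` the alkene carbons C2 and C5 each carry one methyl group and one hydrogen, with the two methyl groups trans across the double bond. The whole step reads `C[c:11]1[n:6][n:1][cH:10][n:3][n:4]1.C/[CH:2]=[CH:5]/C>>C[C@@:11]12[N:6]=[N:1][C@@H:10]([N:3]=[N:4]1)[C@@H:5](C)[C@@H:2]2C`. The step drawn here, read from left to right, is a Diels-Alder reaction of an azine with an alkene.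

The product `C[C@@H:5]1[C@H:10]2[N:1]=[N:6][C@:11](C)([N:4]=[N:3]2)[C@H:2]1C` is one bridged molecule built from both starting molecules. Two new carbon-carbon bonds appear in it: C11-C2 forms between the methyl-bearing ring carbon and one alkene carbon, and C10-C5 forms between the hydrogen-bearing ring carbon and the other alkene carbon. As drawn, no bond is lost outright; the other changes are changes of bond order. C2-C5 drops to a single bond. In the old ring, C11-N4, C11-N6, N3-C10 and N1-C10 each drop to a single bond, while N4-N3 and N6-N1 each rise to a double bond. C11 and C10 are now bridgeheads joined by three two-atom bridges: N6 and N1, N4 and N3, C2 and C5. Any two of these bridges close a six-membered ring with C11 and C10.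

One set of geometries, optimised at B3LYP-D3(BJ)/def2-SVP, serves both levels; the energies are electronic, in the gas phase; reaction energies are differences between the separate, relaxed molecules of the two sides. This step's reaction energy is -22.7 kcal/mol at M06-2X/def2-TZVP and -25.3 kcal/mol at ωB97M-V/def2-TZVP; that is a shift of -2.6 kcal/mol. Over 586 counted steps of this class, the same change of level shifts the reaction energy by -3.1 kcal/mol in the median, by -3.7 kcal/mol to -2.6 kcal/mol in eight of ten; this step, one of those counted, lies at the upper end of that span. On a further step of the class, take 3.1 kcal/mol off its reaction energy at M06-2X/def2-TZVP to estimate the one at ωB97M-V/def2-TZVP, allowing 0.6 kcal/mol, as far as that span reaches from the median; what the margin covers is the shift's spread among the counted steps, not the error of either level. This step by the rule: -22.7 kcal/mol less 3.1 kcal/mol comes to -25.8 kcal/mol; at ωB97M-V/def2-TZVP the calculation gives -25.3 kcal/mol, 0.5 kcal/mol away, inside the margin.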